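`C[C:3]1=[C:8](c2c(F)c(F)c(F)c(F)c2F)[CH2:6][O:1][S@:9](=O)[CH2:5]1>>C[C:3]([C:8](c1c(F)c(F)c(F)c(F)c1F)=[CH2:6])=[CH2:5].O=[S:9]=[O:1]`

`C[C:3]1=[C:8](c2cccc([N+](=O)[O-])c2)[CH2:6][O:1][S@:9](=O)[CH2:5]1>>C[C:3]([C:8](c1cccc([N+](=O)[O-])c1)=[CH2:6])=[CH2:5].O=[S:9]=[O:1]`

Read from left to right, both reactions drawn here are of one class: each is a retro-hetero-Diels-Alder loss of sulfur dioxide from a sultine to a diene.

The pentafluorophenyl member and the 3-nitrophenyl member share one skeleton: a six-membered sultine ring that runs C3, C8, C6, O1, S9, C5 and back to C3. C3 and C8 are joined by the ring double bond, and C3 carries a methyl group. C6 and C5 are the two ring methylene carbons: C6 links C8 to O1, and C5 links C3 to S9. S9 also carries a doubly bonded oxygen outside the ring, and that oxygen stays on sulfur.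

The bond changes are the same in both members. Two bonds break, C5-S9 and C6-O1. C5-C3 rises to a double bond, C8-C6 rises to a double bond, C3-C8 drops to a single bond, and O1-S9 rises to a double bond.

The one group that changes is the aryl group on C8. In the pentafluorophenyl member, it is a benzene ring with fluorine on all five free carbons. In the 3-nitrophenyl member, it is a benzene ring with a nitro group two ring bonds from the carbon attached to C8. C8 keeps its three neighbours while its bonds to C3 and C6 change order, and it stands next to C6, the carbon that parts from O1.

Each member gives sulfur dioxide, built from S9, O1 and the outer oxygen, and a diene with the chain C5, C3, C8, C6, the methyl group on C3 and the aryl group on C8.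

For either member a barrier is the height above the reactant at its lowest located minimum; all barriers here come from one level, B3LYP-D3(BJ)/def2-SVP, in the gas phase; the geometries come from B3LYP-D3(BJ)/def2-SVP for both kinds of energy, the harmonic frequencies from the same level; a gap is called only where it is larger than 1.0 kcal/mol; for the free energies every molecule counts as an ideal gas at 1 atm and 298.15 K.

In electronic energy the barrier is 20.5 kcal/mol for the pentafluorophenyl member and 17.6 kcal/mol for the 3-nitrophenyl member: the 3-nitrophenyl member has the lower barrier, by 2.9 kcal/mol.

The pentafluorophenyl member's barrier stands at 18.7 kcal/mol and the 3-nitrophenyl member's at 16.3 kcal/mol in free energy, a gap of 2.4 kcal/mol with the 3-nitrophenyl member as the lower.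

The barriers move by -1.8 kcal/mol for the pentafluorophenyl member and by -1.3 kcal/mol for the 3-nitrophenyl member between electronic energy and free energy; with its sign, as the 3-nitrophenyl member's barrier less the pentafluorophenyl member's, the gap reads -2.9 kcal/mol and then -2.4 kcal/mol: a move of 0.5 kcal/mol.

Across 289 counted pairs of 249 reactions in this class, the sizes of the moves have these medians: 1.9 kcal/mol for a barrier, 0.3 kcal/mol for a gap; for eight of ten gaps the move is 0.6 kcal/mol or less; of the 148 pairs whose gap is called in electronic energy, the order in free energy is the same in 138, the reverse in none and too close to call in 10; this pair is among those counted.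

When a further pair of the class is taken up, what the gap is in electronic energy serves as the estimate in free energy, and eight of ten stay within 0.6 kcal/mol of that; a barrier by itself moves by 1.9 kcal/mol in the median, at least twice as far as a gap (0.3 kcal/mol); these numbers are on the change of the kind of energy alone, not on how true the harmonic treatment is.

Here the gap moves by 0.5 kcal/mol, which is within the allowance of 0.6 kcal/mol; and the order stands: the lower barrier is the 3-nitrophenyl member's in electronic energy and in free energy.

How often such an estimate holds was counted on some computed cases of the class; for further cases it may hold less often.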